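Which bonds have to be made, and which broken, in `C[N-:9][N+:2]#[C:1]c1ccccc1.N#CC[N:4]=[CH2:6]>>C[N:9]1[N:2]=[C:1](c2ccccc2)[N:4](CC#N)[CH2:6]1`? Two bonds form, C1-N4 and N9-C6, and no bond is drawn as breaking. C1-N2 is drawn triple on the left and double on the right, and N4-C6 drops to a single bond. The step drawn here, read from left to right, is a 1,3-dipolar cycloaddition of a nitrile imine to an imine. In the left partner, N9 carries the methyl group and the formal negative charge, N2 the formal positive charge, and C1 the phenyl ring. In the imine, N4 carries the cyanomethyl group and C6 is a methylene end. The drawn product holds a ring of five atoms: N9, N2, C1, N4 and C6.

What has to be known next is the height of the saddle point between the two ends. That structure and the minima on both sides were optimised at B3LYP-D3(BJ)/def2-SVP in gas phase, and at the saddle point the reacting atoms form a ring of five atoms. Every other level here is a single point on those structures. Three questions are open. How high is the barrier at the level of the optimisation? What does the dispersion term do to it? What does another basis set do to it?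

Unless something else is named, an energy here is an electronic energy at B3LYP-D3(BJ)/def2-SVP in the gas phase and a barrier is counted from the complex of the two partners. The optimised structures give an 8.8 kcal/mol barrier at B3LYP-D3(BJ)/def2-SVP in the gas phase, in electronic energy, above the complex of the two partners. For the step as a whole, the calculation returns a -51.9 kcal/mol reaction energy at B3LYP-D3(BJ)/def2-SVP in the gas phase, in electronic energy, between the minima at the two ends of the path.

Now the dispersion term. Strike it out and the level is B3LYP/def2-SVP. What barrier stands there? That single point yields a 9.7 kcal/mol barrier at B3LYP/def2-SVP//B3LYP-D3(BJ)/def2-SVP in the gas phase, in electronic energy, above the complex of the two partners. At B3LYP-D3(BJ)/def2-SVP, in electronic energy, the D3(BJ) dispersion term moves the barrier, counted from the complex of the two partners, by 0.9 kcal/mol: the two values count as about the same. And the energy of the whole step? The same single point brings a -50.9 kcal/mol reaction energy at B3LYP/def2-SVP//B3LYP-D3(BJ)/def2-SVP in the gas phase, in electronic energy, between the minima at the two ends of the path.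

The last question concerns the basis set. The third level is again a single point on the same structures. What barrier stands there? This single point delivers a 9.5 kcal/mol barrier at B3LYP-D3(BJ)/def2-TZVP//B3LYP-D3(BJ)/def2-SVP in the gas phase, in electronic energy, above the complex of the two partners. Going from B3LYP-D3(BJ)/def2-SVP to B3LYP-D3(BJ)/def2-TZVP//B3LYP-D3(BJ)/def2-SVP, in electronic energy in the gas phase, moves the barrier, counted from the complex of the two partners, by 0.7 kcal/mol: the two values count as about the same. What remains is the energy of the whole step. The step comes out at a -46.7 kcal/mol reaction energy at B3LYP-D3(BJ)/def2-TZVP//B3LYP-D3(BJ)/def2-SVP in the gas phase, in electronic energy, between the minima at the two ends of the path. Outside that comparison, ωB97M-V/def2-TZVP, which benchmarks usually find more accurate, gives this step a reaction energy of -59.3 kcal/mol on the same geometries.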